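Start with the bonds that change, here in the drawing: `[Au+:1]<-1(<-[P:5](C(C)C)(C(C)C)C(C)C)<-[C:4](C)#[C:2]1c1ccc(cc1[NH2:3])Sc1c2c(non2)c(cc1)[N+]([O-])=O>>[Au:1](<-[P:5](C(C)C)(C(C)C)C(C)C)[C:2]1=[C:4]([NH2+:3]c2c1ccc(Sc1ccc(c3c1non3)[N+]([O-])=O)c2)C`. By the drawing, C4-N3 forms while Au1-C4 breaks. The step is the attack of an ortho heteroatom on an aryl alkyne bound to gold. What sits on the metal? At the start Au1 bears triisopropylphosphine, and Au1 also holds the alkyne side-on through C2 and C4. The source of the geometries and energies is a neural network potential, OrbMol v2. Now read the organic part. C2 hangs on a benzene ring, C4 carries a methyl group, and the amino nitrogen N3 sits on the ring carbon ortho to the alkyne. Para to the alkyne, a sulfur bridge leads to a benzoxadiazole bearing a nitro group. In the end form, N3, C4, C2 and the ring carbons between them make a five-membered ring, with Au1 on C2 and the positive charge on N3. What is the total charge? The whole is a singly charged cation, computed without a counterion.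

The drawing leaves the path open. How far apart are C4 and N3 at the top? C4-N3 is 2.32 Å in the transition state and 1.52 Å in the product form. And how does the gold leave C4? Au1-C4 is 2.30 Å in the reactant form, 2.72 Å at the saddle point and 3.06 Å in the product form. At the saddle point Au1-C2 is 2.12 Å; it is 2.27 Å in the reactant form and 2.07 Å in the product form. What becomes of the alkyne? In the reactant form C2-C4 is 1.23 Å, at the saddle point 1.26 Å, in the product form 1.33 Å. The angle Au1-C2-C4 is 76° in the reactant form, 105° in the transition structure and 126° in the product form. Does the phosphine hold on? Au1-P5 is 2.31 Å in the reactant form, 2.31 Å at the saddle and 2.33 Å in the product form. At the saddle point the angle P5-Au1-C2 is 176°, in the product form 179°.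

OrbMol v2 imitates ωB97M-V/def2-TZVPD; a small network trained at that level on like steps corrected the electronic energies. Now for the cost: what does the climb take? Gas-phase electronic energy is meant, measured from the first minimum, where nothing else is named. The path crosses a saddle point 12.5 kcal/mol above the start in electronic energy, and you pay a barrier that comes to 13.3 kcal/mol in free energy (298 K, one atmosphere, low modes after Grimme). The barrier belongs to one starting conformer. Zero-point energy is left out of the electronic energies. And where does the step end? The second minimum sits 8.2 kcal/mol below the first in electronic energy. In free energy at 298 K, end minus start is -3.6 kcal/mol. The thermal terms were taken from the potential without the correction. The step also carries a return barrier of 20.7 kcal/mol in electronic energy.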